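In `Cl[C:6]([CH:10]=[C:7]=[O:4])=[O:8]`, C6 carries the chlorine and the acyl oxygen O8, and C10, with one hydrogen, links it to the ketene carbon C7, which holds O4. In `C[Si](C)(C)[C:1]#[CH:3]`, the alkyne carbon C1 carries the trimethylsilyl group and its neighbour C3 carries a hydrogen. The ketene carbon and the acyl oxygen are the two ends that can take up the alkyne, and the fork lies in the pairing. C1, the substituted carbon, can bond to C7 or to O8, and C3 then takes the other end. On the substituted carbon at ketene carbon path, the bonds C7-C1 and O8-C3 form, drawn as `Cl[C:6]([CH:10]=[C:7]=[O:4])=[O:8].C[Si](C)(C)[C:1]#[CH:3]>>C[Si](C)(C)[c:1]1[c:7](=[O:4])[cH:10][c:6](Cl)[o:8][cH:3]1`. On the substituted carbon at acyl oxygen path, the bonds C7-C3 and O8-C1 form, drawn as `Cl[C:6]([CH:10]=[C:7]=[O:4])=[O:8].C[Si](C)(C)[C:1]#[CH:3]>>C[Si](C)(C)[c:1]1[o:8][c:6](Cl)[cH:10][c:7](=[O:4])[cH:3]1`. Each drawn product is a six-membered ring. In `C[Si](C)(C)[c:1]1[cH:3][o:8][c:6](Cl)[cH:10][c:7]1=[O:4]` the silyl group stands on the ring carbon joined to C7, and in `C[Si](C)(C)[c:1]1[cH:3][c:7](=[O:4])[cH:10][c:6](Cl)[o:8]1` it stands on the ring carbon joined to O8. On both paths O8-C6 and C10-C7 are drawn double in the starting molecule, and both stand as ring bonds in the products, as do C1-C3, which drops from triple to double, and C6-C10, which rises from single to double.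

Charges are IAO charges and bond orders are Wiberg bond orders in the IAO basis, at B3LYP-D3(BJ)/def2-SVP. What is open can be put as questions. How far has each new bond come at its transition state? How high does each barrier stand above the common start? How do the two rings compare in reaction energy?

The optimised structure on the one path shows lengths of 2.31 Å for O8-C3 and 1.98 Å for C7-C1 at the transition state of the substituted carbon at ketene carbon path. Which of the two bonds has come further? At the transition state of the substituted carbon at ketene carbon path, O8-C3 is less advanced than C7-C1. The rival saddle point has lengths of 2.46 Å for O8-C1 and 1.88 Å for C7-C3 at the transition state of the substituted carbon at acyl oxygen path. There, at the transition state of the substituted carbon at acyl oxygen path, C7-C3 is further along than O8-C1. Where do these saddle points stand along their paths? The transition state is early in both paths.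

Now the heights of the two saddle points. Barriers are counted from the separated molecules; unless something else is named they are given in electronic energy, in the gas phase, at ωB97M-V/def2-TZVP//B3LYP-D3(BJ)/def2-SVP. The calculation finds that the barrier in electronic energy above the separated molecules at ωB97M-V/def2-TZVP//B3LYP-D3(BJ)/def2-SVP in the gas phase on the substituted carbon at ketene carbon path, 20.0 kcal/mol, and that on the substituted carbon at acyl oxygen path, 20.4 kcal/mol, are about the same. Set against each other, the barrier in electronic energy above the separated molecules at ωB97M-V/def2-TZVP//B3LYP-D3(BJ)/def2-SVP in the gas phase of the substituted carbon at acyl oxygen path and that of the substituted carbon at ketene carbon path lie 0.4 kcal/mol apart, which counts as about the same. The substituted carbon at ketene carbon path and the substituted carbon at acyl oxygen path lie too close to name a winner.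

What do the two saddle points show on the alkyne carbons? One structure has C1 with a charge of -0.34 e at the transition state of the substituted carbon at ketene carbon path beside C3 with a charge of -0.03 e. The other has C1 with a charge of -0.13 e at the transition state of the substituted carbon at acyl oxygen path beside C3 with a charge of -0.21 e. For the two atoms of the ketene molecule that receive the new bonds, the two paths are about the same in the charge on O8 and the charge on C7, all at the transition state.

Beyond the saddle points lie the two rings. The reaction energy in electronic energy between the separate, relaxed molecules of the two sides at ωB97M-V/def2-TZVP//B3LYP-D3(BJ)/def2-SVP in the gas phase on the substituted carbon at acyl oxygen path, -39.3 kcal/mol, is higher than that on the substituted carbon at ketene carbon path, -42.2 kcal/mol. For comparison, the barrier in electronic energy above the separated molecules at B3LYP-D3(BJ)/def2-SVP in the gas phase on the substituted carbon at ketene carbon path, 12.5 kcal/mol, and that on the substituted carbon at acyl oxygen path, 11.7 kcal/mol, are about the same.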